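`COC(OC)[C:6](=[O:7])/[CH:1]=[C:9](/C)[O:2][CH:8]=O`

The bonds that have to change are O7-C8, which has to form, and O2-C8, which has to break, in the reaction `COC(OC)[C:6](=[O:7])/[CH:1]=[C:9](/C)[O:2][CH:8]=O>>COC(OC)/[C:6]([O:7][CH:8]=O)=[CH:1]/[C:9](C)=[O:2]`. The step drawn here, read from left to right, is a 1,5-shift of an acyl group between the two oxygens of an enol ester of a 1,3-dicarbonyl compound.

Take the drawing atom by atom. C8 is the formyl carbon, and it starts out on O2, the enol oxygen on C9. O7 is the ketone oxygen on C6, and C6 also carries the dimethoxymethyl group, while C9 carries a methyl group. C1 is the one carbon between C6 and C9, with a single hydrogen on it. The formyl group has to cross from one oxygen to the other, and the chain between them has to answer. In the drawn product, C6-C1 rises to a double bond and C9-O2 rises to a double bond, while O7-C6 drops to a single bond and C1-C9 drops to a single bond. The ketone and the enol ester swap ends, and no carbon-carbon bond forms or breaks.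

A chemist planning around this step has three questions. How high is the saddle point between the two ends? One saddle point can carry several kinds of energy, so which number is meant by the barrier, and where does each one sit? And which end holds the lower minimum?

For all that comes now, the level here is ωB97M-V/def2-TZVP//B3LYP-D3(BJ)/def2-SVP in the gas phase and the kind of energy electronic energy, save where another is named; a barrier is measured from the reactant at its lowest located minimum. The calculation gives the step a barrier in electronic energy above the reactant at its lowest located minimum at ωB97M-V/def2-TZVP//B3LYP-D3(BJ)/def2-SVP in the gas phase that comes to 12.0 kcal/mol. Next in line, the step shows a barrier in electronic energy with zero-point energy above the reactant at its lowest located minimum at ωB97M-V/def2-TZVP//B3LYP-D3(BJ)/def2-SVP in the gas phase that comes to 11.9 kcal/mol. One rung on, the computed step has a barrier in enthalpy above the reactant at its lowest located minimum at ωB97M-V/def2-TZVP//B3LYP-D3(BJ)/def2-SVP in the gas phase that comes to 11.2 kcal/mol.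

The free energy of activation is the free-energy gap between the saddle point and the starting material, the quantity that sets how fast a step runs. The first such figure for this step is a barrier in free energy (harmonic, 1 atm) above the reactant at its lowest located minimum at ωB97M-V/def2-TZVP//B3LYP-D3(BJ)/def2-SVP in the gas phase that comes to 13.1 kcal/mol. Handling the low modes differently leaves the step with a barrier in free energy (low modes after Grimme, 1 atm) above the reactant at its lowest located minimum at ωB97M-V/def2-TZVP//B3LYP-D3(BJ)/def2-SVP in the gas phase that comes to 12.8 kcal/mol. With the standard state changed, the harmonic treatment ends at a barrier in free energy (harmonic, 1 M) above the reactant at its lowest located minimum at ωB97M-V/def2-TZVP//B3LYP-D3(BJ)/def2-SVP in the gas phase that comes to 13.1 kcal/mol. The treatment of the low modes, on that same standard state, stands at a barrier in free energy (low modes after Grimme, 1 M) above the reactant at its lowest located minimum at ωB97M-V/def2-TZVP//B3LYP-D3(BJ)/def2-SVP in the gas phase that comes to 12.8 kcal/mol.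

That leaves the question of where the step leads. The step has a reaction energy of -1.4 kcal/mol in electronic energy between the minima at the two ends of the path at B3LYP-D3(BJ)/def2-SVP in the gas phase. The path has a reaction energy of -1.5 kcal/mol in electronic energy between the minima at the two ends of the path at ωB97M-V/def2-TZVP//B3LYP-D3(BJ)/def2-SVP in the gas phase.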